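`COc1ccccc1[C:5]1=[C:8](C#N)[C@H:3]2O[C@@H:4]1[CH:2]=[CH:9]2>>COc1ccccc1[C:5]#[C:8]C#N.o1[cH:3][cH:9][cH:2][cH:4]1`

`COC[C:5]1=[C:8](C#N)[C@H:3]2O[C@@H:4]1[CH:2]=[CH:9]2>>COC[C:5]#[C:8]C#N.o1[cH:3][cH:9][cH:2][cH:4]1`

As drawn, from left to right, either reaction is a retro-Diels-Alder loss of an alkyne from a 7-oxanorbornadiene to a furan.

What stays the same in the 2-methoxyphenyl member and the methoxymethyl member is the bicyclic core: a six-membered carbon ring spanned by a bridging oxygen atom, with two carbon-carbon double bonds and a cyano group. The bridgeheads are C3 and C4, each bonded to the oxygen. C3 is also bonded to C8 and C9, and C4 to C5 and C2. The double bond C5-C8 carries the cyano group on C8, and the double bond C9-C2 has a hydrogen atom on each of its carbons.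

In both members two bonds break, C3-C8 and C4-C5, and none forms. C3-C9 rises to a double bond, C2-C4 rises to a double bond, C9-C2 drops to a single bond, and C5-C8 rises to a triple bond. The oxygen stays bonded to C3 and C4, and these atoms with C9 and C2 make up the furan.

The one group that is changed sits directly on C5, an atom whose bond to C4 breaks. In the 2-methoxyphenyl member, C5 bears a benzene ring with a methoxy group on the ring carbon next to the point of attachment. In the methoxymethyl member, C5 bears a methylene carbon that carries a methoxy group. Each member gives furan and an alkyne whose C5 carries that member's group and whose C8 carries the cyano group.

At 1.0 kcal/mol or less a gap counts as too close to call; the kind of energy and the level stay the same throughout: electronic energy, at B3LYP-D3(BJ)/def2-SVP; either member's barrier starts from the reactant at its lowest located minimum; no structure is optimised anew in the solvent model: the geometries are the gas-phase ones.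

For the 2-methoxyphenyl member the barrier in the gas phase is 33.4 kcal/mol, for the methoxymethyl member it is 32.5 kcal/mol; at 0.9 kcal/mol apart the two are too close to call.

The 2-methoxyphenyl member comes to a barrier of 32.9 kcal/mol in a conductor-like polarizable continuum model of acetonitrile, the methoxymethyl member to one of 31.0 kcal/mol; the gap is 1.9 kcal/mol, and the lower barrier is the methoxymethyl member's.

Going from the gas phase to the conductor-like model of acetonitrile, the barrier of the 2-methoxyphenyl member moves by -0.5 kcal/mol, that of the methoxymethyl member by -1.5 kcal/mol; the gap, the methoxymethyl member's barrier less the 2-methoxyphenyl member's, goes from -0.9 kcal/mol to -1.9 kcal/mol: a move of 1.0 kcal/mol.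

With 202 pairs of 157 reactions of this class counted, a single barrier moves by a median of 0.2 kcal/mol, the gap of a pair by a median of 0.3 kcal/mol, signs left aside; eight of ten gaps keep within 0.5 kcal/mol; the order that is called in the gas phase, in 95 pairs, stands in the conductor-like model of acetonitrile in 90, is turned round in none and is too close to call in 5; this pair is one of those counted.

Should a further pair of this class come up, what the gap is in the gas phase serves as the estimate in the conductor-like model of acetonitrile, and 0.5 kcal/mol is what eight of ten keep within; a single barrier moves no further here than a gap: 0.2 kcal/mol in the median against 0.3 kcal/mol; these numbers leave aside how near the continuum model comes to the truth.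

With 1.0 kcal/mol, the move of this pair's gap lies beyond the 0.5 kcal/mol that eight of ten keep; too close to call in the gas phase, the pair's order is called in the conductor-like model of acetonitrile: the methoxymethyl member has the lower barrier.

How often such an estimate holds was counted on some computed cases of the class; for further cases it may hold less often.

Outside that comparison, on the same geometries, the more reliable ωB97M-V/def2-TZVP gives gas-phase barriers of 40.5 kcal/mol for the 2-methoxyphenyl member and 39.8 kcal/mol for the methoxymethyl member.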